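I have one drawing to start from: `C1[O:4][C@H:3]1[C:1]#[CH:9]>>C1[O:4][CH:9]=[C:1]=[CH:3]1`. The forecaster thought of an oxygen swinging across the alkyne in one move.

I check the atoms before I go on. On the left stands a three-membered ring of O4, C3 and a methylene carbon. C3 carries the alkyne, C1 and C9. On the right stands a five-membered ring of O4, C9, C1, C3 and that same methylene carbon. C1 is now the central carbon of an allene. So C3-O4 breaks and C9-O4 forms. The triple bond C9-C1 becomes a double bond, and C1-C3 rises to a double bond. The reacting atoms are O4, C3, C1 and C9, and at the transition state they form a ring of four atoms. That much I can read off the drawing, and I take it as settled.

Now I follow the forecaster's reasoning, one link at a time. The forecaster argued that the alkyne would be a poor acceptor for a migrating oxygen. It reasoned that C9 would have to bend out of linearity before it could bond to O4. The forecaster judged that the ring would force C1 of the allene away from linear. It concluded that the step would be clearly uphill in energy. The forecaster inferred a late transition state, with the oxygen already much closer to C9 than to C3. It reasoned that a carbon-oxygen bond would have to be largely broken, and the alkyne bent, before the new bond gave anything back. The forecaster inferred its barrier from that cost. It guessed a length for each of the two bonds at the saddle point, with C3-O4 stretched the more and C9-O4 still short of a normal single bond.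

Those are the commitments. I turn to the calculation and fix the ground rules. What follows is electronic energy at ωB97M-V/def2-TZVP on geometries from B3LYP-D3(BJ)/def2-SVP in the gas phase wherever nothing else is named, with each barrier counted from the minimum at the reactant end of the path.

I take the height of the climb next. Keeping the structures of the saddle point and of the minima on both sides as B3LYP-D3(BJ)/def2-SVP gave them, the barrier in electronic energy above the minimum at the reactant end of the path in the gas phase is 65.7 kcal/mol at B3LYP-D3(BJ)/def2-SVP, 73.4 kcal/mol at M06-2X/def2-TZVP and 66.8 kcal/mol at ωB97M-V/def2-TZVP. The blind forecast of 46.0 kcal/mol for the barrier in electronic energy above the minimum at the reactant end of the path at ωB97M-V/def2-TZVP//B3LYP-D3(BJ)/def2-SVP in the gas phase lies 20.8 kcal/mol under the calculated value.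

The two ends of the path come next. Between them stands a 12.0 kcal/mol reaction energy in electronic energy between the minima at the two ends of the path at ωB97M-V/def2-TZVP//B3LYP-D3(BJ)/def2-SVP in the gas phase.

Now the geometry, and I begin with the bond that goes. C3-O4 starts from a C3-O4 distance of 1.43 Å at the reactant end of the path. The saddle point has a C3-O4 distance of 1.89 Å at the transition state. The forecast of 2.10 Å for C3-O4 is 0.21 Å longer than the calculated value.

Then the bond that comes. The path ends on a C9-O4 distance of 1.33 Å at the product end of the path. At the saddle point I find a C9-O4 distance of 1.91 Å at the transition state. The forecast of 1.95 Å for C9-O4 is 0.04 Å longer than the calculated value and counts as a hit.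

Lengths leave me with one question: how far has each bond come? I need a measure for that. By bond order is meant the Wiberg bond order in the IAO basis, by charge the IAO charge, at B3LYP-D3(BJ)/def2-SVP.

I look at the oxygen on its way across. O4 starts with a charge of -0.38 e on O4 at the reactant end of the path, and the saddle point has a charge of -0.46 e on O4 at the transition state. The carbon receiving it is next. C9 starts with a charge of -0.20 e on C9 at the reactant end of the path, and the saddle point has a charge of -0.01 e on C9 at the transition state.

Now the four bonds themselves. The two bonds to oxygen show a bond order of 0.46 for C9-O4 and a bond order of 0.44 for C3-O4. The carbon chain shows a bond order of 2.15 for C9-C1 and a bond order of 1.25 for C1-C3.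

Does the path pause anywhere? The path runs in one stage. I put the progress of each bond down in turn. C3-O4 has made 62% of its change in bond order at the transition state. C9-O4 has made 34% of its change in bond order. On average the two forming and breaking bonds stand at 48% of their change in bond order. I add a synchronicity of 0.71 at the transition state. The blind forecast that the transition state would be late does not hold: this is a central transition state.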